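I start with what is drawn. Here is the ethyl member: `CC[C:2]([CH:7]=[CH2:5])=[CH2:3].Clc1ccccc1[CH:1]=[O:8]>>CC[C:2]1=[CH:7][CH2:5][C@H:1](c2ccccc2Cl)[O:8][CH2:3]1`. The ethyl group sits on C2. C2 is bonded to C3 and to C7, and C7 is bonded to C5. The diene ends are C3 and C5. The partner is an aldehyde, C1 and O8, on a benzene ring with a chlorine at the neighbouring ring position. Two bonds form: C5-C1 and C3-O8. The product ring has six atoms, O8 among them. C1-O8 drops to a single bond, as do C2-C3 and C5-C7. C7-C2 rises to a double bond.

Now the other member: `O=C[C:2]([CH:7]=[CH2:5])=[CH2:3].Clc1ccccc1[CH:1]=[O:8]>>O=C[C:2]1=[CH:7][CH2:5][C@@H:1](c2ccccc2Cl)[O:8][CH2:3]1`. One thing differs. A formyl group stands on C2 in place of the ethyl group. C2 is in neither forming bond. The change sits next to C3, an atom of a forming bond.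

What would the structures lead one to think? The forecaster reasoned that the diene would give electrons to the carbonyl. It reasoned that an ethyl group on C2 would make the diene slightly more willing to give. A formyl group should pull density out of the diene and make it a poorer nucleophile toward C1. The forecaster concluded that this deactivation would be the dominant effect of the formyl group. The forecaster expected the ethyl member to have the lower barrier. It guessed a definite gap between the two.

Unless the sentence names something else, read every energy as electronic energy at ωB97M-V/def2-TZVP on geometries from B3LYP-D3(BJ)/def2-SVP in the gas phase and every barrier as measured from the separated molecules. The blind forecast that the ethyl member would have the lower barrier does not hold: the barrier in electronic energy above the separated molecules at ωB97M-V/def2-TZVP//B3LYP-D3(BJ)/def2-SVP in the gas phase for the ethyl member, 23.7 kcal/mol, is higher than that for the formyl member, 19.0 kcal/mol. On the size of the gap, the blind forecast of 1.5 kcal/mol for the gap by which the ethyl member would lie below the other, both barriers taken in electronic energy above the separated molecules at ωB97M-V/def2-TZVP//B3LYP-D3(BJ)/def2-SVP in the gas phase, came out 6.2 kcal/mol too large. In the calculation, the barrier in electronic energy above the separated molecules at ωB97M-V/def2-TZVP//B3LYP-D3(BJ)/def2-SVP in the gas phase of the formyl member lies 4.7 kcal/mol below that of the ethyl member.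

I turn to the transition states and go bond by bond. The bond orders are of Wiberg's kind, in the IAO basis, at B3LYP-D3(BJ)/def2-SVP. C2 is bonded to C3. I take C3-O8 now, the forming bond on the atom next to C2. The share of its change in bond order that C3-O8 has made at the transition state of the formyl member, 50%, is larger than that at the transition state of the ethyl member, 42%. Then C5-C1, at the other end of the diene. The share of its change in bond order that C5-C1 has made at the transition state of the ethyl member, 46%, is larger than that at the transition state of the formyl member, 39%.

Now I look at the two forming bonds as a pair. The mean share of their change in bond order that the two forming bonds have made at the transition state of the ethyl member, 44%, and that at the transition state of the formyl member, 45%, are about the same. How evenly do they change? The synchronicity at the transition state of the ethyl member, 0.96, is larger than that at the transition state of the formyl member, 0.87. Where on the path does each transition state stand? The transition state is central in both members.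

Where does the step end? The reaction energy in electronic energy between the separate, relaxed molecules of the two sides at ωB97M-V/def2-TZVP//B3LYP-D3(BJ)/def2-SVP in the gas phase for the ethyl member, -27.5 kcal/mol, is higher than that for the formyl member, -30.5 kcal/mol.

One last look at the two barriers, from the geometry's side. The barrier in electronic energy above the separated molecules at B3LYP-D3(BJ)/def2-SVP in the gas phase for the ethyl member, 17.8 kcal/mol, is higher than that for the formyl member, 13.5 kcal/mol.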